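`C[n:3]1c(N)[cH:1][cH:6][cH:4]1`

Question: how high is the barrier for moving H1 from C1 to C6 in `Cn1cccc1N`, and what does the transition state look like?

The forecaster could see the two drawn structures, the list of changing bonds and the method; it could see no energy, no length and no charge from the calculation. The labelled reaction is `C[n:3]1c(N)[cH:1][cH:6][cH:4]1>>C[N:3]1C(N)=[C-:1][CH2:6][CH+:4]1`. As drawn, the reactant is a five-membered ring with a methyl group on N3 and an amino group on the carbon next to C1. C1-H1 breaks and C6-H1 forms, and C1 and C6 are neighbours, so the three reacting atoms make a three-membered ring at the saddle point. The product `C[N:3]1[CH+:4][CH2:6][C-:1]=C1N` is drawn with a methylene at C6, a formal negative charge on C1 and a formal positive charge on C4, which is bonded to N3.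

The forecaster reasoned that a hydrogen shift across one carbon-carbon bond should be costly in itself. It reasoned further that the product would lie at a great height above the reactant, since the methylene would interrupt the cyclic conjugation of the ring. The forecaster thought that the amino group would push electron density toward the negative carbon, and that the ring nitrogen could support the positive carbon only in part. From the two costs combined, a very large barrier was expected. The forecaster inferred that the transition state should look like the product. It expected H1 to sit closer to C6 than to C1, with the old bond stretched and the new one already short.

Now the calculation, geometry to begin with. The path runs in one stage. The starting structure has C1-H1 measuring 1.09 Å at the reactant end of the path. At the saddle point, C6-H1 at the transition state, 1.18 Å, is shorter than C1-H1, 1.51 Å. The hydrogen ends with C6-H1 measuring 1.11 Å at the product end of the path.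

A note on the electronic quantities: the charges are IAO charges and the bond orders are of Wiberg's kind, in the IAO basis, at B3LYP-D3(BJ)/def2-SVP. The calculation gives a C6-H1 bond order of 0.63 at the transition state and a C1-H1 bond order of 0.25. As a measure of overall progress, the two forming and breaking bonds have made 73% of their change in bond order on average. In the ring, the calculation gives a C4-C6 bond order of 1.24 and an N3-C4 bond order of 1.36. For the charges it gives -0.43 e on C1, against -0.25 e on C1 at the reactant end of the path.

For the energies a convention is needed: energies are given in electronic energy at ωB97M-V/def2-TZVP//B3LYP-D3(BJ)/def2-SVP in the gas phase, unless something else is named, and a barrier is counted from the minimum at the reactant end of the path. The calculation gives a barrier of 78.9 kcal/mol in electronic energy above the minimum at the reactant end of the path at ωB97M-V/def2-TZVP//B3LYP-D3(BJ)/def2-SVP in the gas phase. For the whole step it gives a reaction energy of 71.5 kcal/mol in electronic energy between the minima at the two ends of the path at ωB97M-V/def2-TZVP//B3LYP-D3(BJ)/def2-SVP in the gas phase.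

The verdicts, item by item. On the energy, the blind forecast of 85.0 kcal/mol for the barrier in electronic energy above the minimum at the reactant end of the path at ωB97M-V/def2-TZVP//B3LYP-D3(BJ)/def2-SVP in the gas phase came out 6.1 kcal/mol too high. On the forming bond, the blind forecast of 1.28 Å for C6-H1 at the transition state came out 0.10 Å too long, which counts as a hit. On the breaking bond, the forecast of 1.38 Å for C1-H1 came out 0.13 Å too short, which counts as a hit. On the place of the saddle point along the path, the blind forecast that the transition state would be late holds: the transition state is late.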